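Take the two molecules as drawn and start with what sits on and next to the atoms that react: `N#CC[C:8](CC#N)=[C:2]=O.C[C:9]#[CH:4]>>C[C:9]1=[CH:4][C:8](CC#N)(CC#N)[C:2]1=O`.

As drawn, from left to right, this step is a [2+2] cycloaddition of a ketene with an alkyne to a cyclobutenone.

What do you have on the left? The ketene, `N#CC[C:8](=[C:2]=O)CC#N`, holds a short chain of two carbons and an oxygen: C8 is double-bonded to C2, and C2 is double-bonded to the oxygen. C2 bears nothing beyond these two double bonds. C8 carries two identical arms, each a methylene group ending in a cyano group.

And the partner? The alkyne, `[CH:4]#[C:9]C`, is propyne. C9 and C4 share the triple bond, C9 carries a methyl group, and C4 carries a hydrogen. The two ends of the triple bond are therefore different as drawn.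

Which atoms meet? Read the labels across the arrow. C8 of the ketene is joined to C4, the hydrogen-bearing end of the alkyne, so C8-C4 is a new bond. C2 is joined to C9, the methyl-bearing end, so C2-C9 is the other new bond. Two bonds form, and none breaks.

What becomes of the multiple bonds? C8-C2 drops to a single bond. C9-C4 is a triple bond on the left and a double bond on the right. C2 keeps its double bond to the oxygen, and the cyano groups stand unchanged on both sides.

Is any atom lost? None is: every atom of both molecules stands in the product.

That product, `C[C:9]1=[CH:4][C:8](CC#N)(CC#N)[C:2]1=O`, has a new ring of four carbons, C2, C8, C4 and C9, in which C8 now bears both arms on a saturated carbon, C2 is the carbonyl carbon, and C4 and C9 are the ends of the ring's double bond, with the hydrogen on C4 and the methyl group on C9.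

B3LYP-D3(BJ)/def2-SVP for energies, geometries and harmonic frequencies alike, ideal gases at 298.15 K and 1 atm each; in this class two molecules meet at the saddle point, and barriers count from the separated molecules.

Added here are the changes in zero-point energy and thermal enthalpy and the entropy term, which is minus the temperature times the change in entropy.

A correction of +12.3 kcal/mol leads from 18.7 kcal/mol in electronic energy to 31.0 kcal/mol in free energy.

Two molecules become one unit at the saddle point, so free motion turns into vibration: the entropy term alone comes to +12.4 kcal/mol.

Over 70 counted reactions of the class: a median of +11.9 kcal/mol, +10.2 kcal/mol to +13.6 kcal/mol for four in five; here it lies inside that range.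

Adding 11.9 kcal/mol to the electronic barrier of each of these reactions gave the one in free energy to within 1.7 kcal/mol in at least four cases in five: the margin to keep.

Here: 30.6 kcal/mol by the sum, 31.0 kcal/mol by the calculation: 0.4 kcal/mol apart, inside the margin.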